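Student: Here is the step, `CCC[C:7]#[N+:2][S-:4].C[C:6](CC#N)=[CH2:3]>>CCC[C:7]1=[N:2][S:4][C@@:6](C)(CC#N)[CH2:3]1`. How close does a forecast made from the structures alone come to the calculation?

Tutor: The forecaster pictured a reactive dipole whose two ends would add across a carbon-carbon double bond. Let us read the drawing with that picture in mind. The step drawn here, read from left to right, is a 1,3-dipolar cycloaddition of a nitrile sulfide to an alkene. Partner A is `CCC[C:7]#[N+:2][S-:4]`, which bears N2, S4 and C7, and partner B is `[CH2:3]=[C:6](C)CC#N`, which bears C3 and C6. In partner A, C7 carries a propyl chain and is triple-bonded to N2, and N2 is joined to S4. In partner B, the methylene end C3 is double-bonded to C6, and C6 bears a methyl group and a cyanomethyl group. The new bonds are C7-C3 and S4-C6, C7-N2 drops to a double bond, and C3-C6 drops to a single bond. The product holds a five-membered ring.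

Now the reasoning, one guess at a time. The forecaster reasoned that the dipole would be reactive, with a small gap between its frontier orbitals and those of a simple alkene. The forecaster judged that the alkene would be only weakly activated, with its cyano group one carbon away from the double bond. The forecaster inferred its figure for the barrier from those two points. For the geometry, the forecaster expected C7-C3 to stand at a typical forming carbon-carbon distance. The forecaster reasoned that soft, diffuse sulfur would interact from farther out, so S4-C6 should stand at a greater distance. The forecaster argued that a reactive dipole and a strongly exothermic addition would place the transition state early.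

With that laid out, we can go through the calculation patiently. It locates a saddle point with a single imaginary frequency of 379i cm-1, and the path runs in one stage. Look at the motion in that mode: C7-C3 makes up 76% of the stretching of the two forming bonds in the imaginary mode, and S4-C6 makes up 24% of the stretching of the two forming bonds in the imaginary mode.

Take the carbon side of the optimised structure, which has C7-C3 measuring 2.18 Å at the transition state. The forecast of 2.20 Å for C7-C3 was 0.02 Å too long, which counts as a hit. The sulfur side shows S4-C6 measuring 2.78 Å. The forecast of 2.65 Å for S4-C6 was 0.13 Å too short, which counts as a hit. Follow the path on and you reach C7-C3 measuring 1.52 Å at the product end of the path and S4-C6 measuring 1.88 Å.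

Next we ask how far the bonds have come. Charges are IAO charges and bond orders are Wiberg bond orders in the IAO basis, at B3LYP-D3(BJ)/def2-SVP. The two new contacts show a C7-C3 bond order of 0.31 at the transition state and an S4-C6 bond order of 0.24. The two bonds already present in the reactants stand at a C7-N2 bond order of 2.19 and a C3-C6 bond order of 1.60. C7-C3 has made 32% of its change in bond order, and S4-C6 has made 26% of its change in bond order. On average the two forming bonds stand at 29% of their change in bond order. The blind forecast that the transition state would be early holds: the transition state is early.

One question remains, the height of the climb. Barriers are counted from the separated molecules; unless something else is named they are given in electronic energy with zero-point energy, in the gas phase, at ωB97M-V/def2-TZVP//B3LYP-D3(BJ)/def2-SVP. For the step as a whole the calculation has a -47.2 kcal/mol reaction energy in electronic energy with zero-point energy between the separate, relaxed molecules of the two sides at ωB97M-V/def2-TZVP//B3LYP-D3(BJ)/def2-SVP in the gas phase. The barrier in electronic energy with zero-point energy above the separated molecules in the gas phase, always with the saddle point and the minima on both sides as optimised at B3LYP-D3(BJ)/def2-SVP, comes to 4.0 kcal/mol at B3LYP-D3(BJ)/def2-SVP, 10.0 kcal/mol at M06-2X/6-311+G(d,p), 3.5 kcal/mol at PBE0-D3(BJ)/def2-SVP, 10.9 kcal/mol at ωB97X-D/6-311+G(d,p) and 10.0 kcal/mol at ωB97M-V/def2-TZVP. The blind forecast of 13.0 kcal/mol for the barrier in electronic energy with zero-point energy above the separated molecules at ωB97M-V/def2-TZVP//B3LYP-D3(BJ)/def2-SVP in the gas phase was 3.0 kcal/mol too high.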